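`C[Si](C)(C)C[CH2:7][C:8][O:1]C`

H7-C8 has to form and H7-C7 has to break in the step drawn as `C[Si](C)(C)C[CH2:7][C:8][O:1]C>>C[Si](C)(C)C/[CH:7]=[CH:8]/[O:1]C`. That is the claim, and the structures have to carry it. On the left stands `C[O:1][C:8][CH2:7]C[Si](C)(C)C`, and C8 there holds two bonds, one to C7 and one to O1, with no hydrogen on it. C7 is a methylene carbon between C8 and the carbon that carries the trimethylsilyl group, and H7 is one of its two hydrogens. On the right stands `C[O:1]/[CH:8]=[CH:7]/C[Si](C)(C)C`: the former H7 sits on C8, C7 keeps its other hydrogen, and O1 stays on C8 with its methyl group. Count the neighbours of C8 for yourself: two on the left, three on the right, and the new one is H7. C7-C8, drawn single on the left, gains double-bond character. The silicon and its three methyl groups stand apart from all of this: none of their bonds is drawn as changing.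

The step drawn here, read from left to right, is a 1,2-shift of hydrogen in a singlet carbene.

The drawing leaves two things open: what the move of H7 from C7 to C8 costs in energy, and where on the path the transition state stands. The terms of every number come next: what follows is electronic energy at B3LYP-D3(BJ)/def2-SVP in the gas phase wherever nothing else is named, with each barrier counted from the minimum at the reactant end of the path. Likewise, charges are IAO charges and bond orders are Wiberg bond orders in the IAO basis.

Start with H7 itself: how far does it stand from C8, and how firmly does C7 hold it? 2% into the stretch of the path in which the bonds change, the electronic energy at B3LYP-D3(BJ)/def2-SVP in the gas phase stands at 4.0 kcal/mol above the minimum at the reactant end of the path; H7-C8 is 1.84 Å long (bond order 0.07), H7-C7 is 1.13 Å long (0.85). Now test the same atom at the next point: how do H7-C8 and H7-C7 compare there? 53% into that stretch the energy stands at 19.4 kcal/mol; H7-C8 is 1.32 Å long (bond order 0.43), H7-C7 is 1.32 Å long (0.48).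

Even so, at 53% of that stretch the path is not yet at its end: the energy there lies 68.7 kcal/mol above the minimum at the product end of the path. The step comes with a reaction energy in electronic energy between the minima at the two ends of the path at B3LYP-D3(BJ)/def2-SVP in the gas phase that comes to -49.3 kcal/mol.

Where, then, does the transition state lie? The transition state lies at 56% of the stretch of the path in which the bonds change. And how far have H7-C7 and H7-C8 changed there, taken as a pair? The two forming and breaking bonds have made 51% of their change in bond order at the transition state, on average: by that measure (under 40% early, over 60% late) it is central; where it lies on the way, in per cent of the stretch, is another measure. The path has a single stage.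

How high does the energy stand at that transition state? The calculation gives a barrier of 19.6 kcal/mol in electronic energy above the minimum at the reactant end of the path at B3LYP-D3(BJ)/def2-SVP in the gas phase. Beside it stands a barrier of 20.4 kcal/mol in electronic energy above the minimum at the reactant end of the path at ωB97M-V/def2-TZVP//B3LYP-D3(BJ)/def2-SVP in the gas phase.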